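Look at the two structures as drawn before you think about any energy. In `[CH2:1]=[CH:9]/[CH:5]=[CH:6]/OC(C)=O` an ester group hangs through its oxygen on C6, at one end of the chain C6, C5, C9, C1, and the other end, C1, is a bare methylene. In `C[N:2]=[O:3]` a methyl group sits on N2, and O3 is bare.

Which bonds have to form? C1 and C6 each need a new partner, and N2 and O3 are the atoms on offer. There is your fork. On the ortho paths C6-N2 and C1-O3 form, as in `CC(=O)O/[CH:6]=[CH:5]/[CH:9]=[CH2:1].C[N:2]=[O:3]>>CC(=O)O[C@H:6]1[CH:5]=[CH:9][CH2:1][O:3][N:2]1C`. On the meta paths C1-N2 and C6-O3 form, as in `CC(=O)O/[CH:6]=[CH:5]/[CH:9]=[CH2:1].C[N:2]=[O:3]>>CC(=O)O[C@H:6]1[CH:5]=[CH:9][CH2:1][N:2](C)[O:3]1`. Either way C5-C9 rises to a double bond, while the two outer bonds of the chain and N2-O3 drop to single bonds. Each pairing comes in an endo and an exo form, and in all four the reacting atoms make a ring of six atoms at the transition state. That gives four paths from the same two molecules.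

What would you guess from the structures alone? The forecaster reasoned that the ester oxygen would push the reactive density of the diene onto the opposite end, C1. It reasoned that N2 would be the electrophilic atom of the nitroso group. The forecaster expected that C1 would bond to N2 and C6 to O3, the meta pairing. The two oxygens sharing a carbon in the meta product should add to that advantage. Within each pairing the endo path was expected to have the lower barrier, by a gap smaller than the one between the pairings. The forecaster expected that the barriers would rise from endo meta through exo meta and endo ortho to exo ortho.

For all that comes now, the level is ωB97M-V/def2-TZVP//B3LYP-D3(BJ)/def2-SVP in the gas phase and the energies are given in electronic energy, unless something else is named; a barrier is counted from the separated molecules. As to the four barriers, the blind forecast that the barriers would rise in the order the endo meta path, the exo meta path, the endo ortho path and the exo ortho path does not hold: in rising order of the barrier in electronic energy above the separated molecules at ωB97M-V/def2-TZVP//B3LYP-D3(BJ)/def2-SVP in the gas phase: the endo ortho path, 11.8 kcal/mol, and the endo meta path, 12.6 kcal/mol, about the same; the exo meta path, 18.2 kcal/mol; the exo ortho path, 20.2 kcal/mol.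

What do the four saddle points look like? Begin with lengths of 1.92 Å for C6-N2 and 2.58 Å for C1-O3 at the transition state of the endo ortho path. Beside it stand lengths of 1.96 Å for C1-N2 and 2.53 Å for C6-O3 at the transition state of the endo meta path. The calculation then has lengths of 1.93 Å for C6-N2 and 2.21 Å for C1-O3 at the transition state of the exo ortho path. The last structure shows lengths of 1.98 Å for C1-N2 and 2.20 Å for C6-O3 at the transition state of the exo meta path.

Back to the barriers, pair by pair. The barrier in electronic energy above the separated molecules at ωB97M-V/def2-TZVP//B3LYP-D3(BJ)/def2-SVP in the gas phase of the endo ortho path and that of the endo meta path lie 0.8 kcal/mol apart, which counts as about the same. The endo ortho path and the endo meta path lie too close to name a winner. Set against the exo paths, the barrier in electronic energy above the separated molecules at ωB97M-V/def2-TZVP//B3LYP-D3(BJ)/def2-SVP in the gas phase of the endo ortho path lies 6.4 kcal/mol below that of the exo meta path. The barrier in electronic energy above the separated molecules at ωB97M-V/def2-TZVP//B3LYP-D3(BJ)/def2-SVP in the gas phase of the endo ortho path lies 8.4 kcal/mol below that of the exo ortho path.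

What about the products? Both ortho paths end in `CC(=O)O[C@H]1C=CCON1C`, and both meta paths end in `CC(=O)O[C@H]1C=CCN(C)O1`. Now the reaction energies: in rising order of the reaction energy in electronic energy between the separate, relaxed molecules of the two sides at ωB97M-V/def2-TZVP//B3LYP-D3(BJ)/def2-SVP in the gas phase: the endo meta path, -39.2 kcal/mol, and the exo meta path, -39.2 kcal/mol, and the endo ortho path, -38.2 kcal/mol, and the exo ortho path, -38.2 kcal/mol, about the same.

How far have the forming bonds come at each saddle point? Bond orders are Wiberg bond orders in the IAO basis, at B3LYP-D3(BJ)/def2-SVP. Counted that way, the two forming bonds have made 29% of their change in bond order on average at the transition state of the endo ortho path, and the two forming bonds have made 28% of their change in bond order on average at the transition state of the endo meta path. On the exo side, the two forming bonds have made 39% of their change in bond order on average at the transition state of the exo ortho path, and the two forming bonds have made 37% of their change in bond order on average at the transition state of the exo meta path. Put in one line, the transition state is early in all four paths.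

Inside a single path, do you see the two forming bonds keeping pace? At the transition state of the endo ortho path, C1-O3 is less advanced than C6-N2, and at the transition state of the endo meta path, C1-N2 is further along than C6-O3. At the transition state of the exo meta path, C6-O3 is less advanced than C1-N2. Now all four side by side: in rising order of the synchronicity at the transition state: the endo meta path, 0.48, and the endo ortho path, 0.52, about the same; the exo meta path, 0.75; the exo ortho path, 0.82.

Does the mean share of bond-order change made by the forming bonds go along with the barrier here?

Among the four paths, in every pair that differs in both, the lower barrier in electronic energy above the separated molecules at ωB97M-V/def2-TZVP//B3LYP-D3(BJ)/def2-SVP in the gas phase goes with the smaller mean share of their change in bond order that the two forming bonds have made at the transition state; in one further pair the barrier differs though that share does not.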